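Exam question: in the step `C[C@@:6]1(c2ccccn2)[CH:7]=[CH:9][O:1]1>>C/[C:6](c1ccccn1)=[CH:7]/[CH:9]=[O:1]`, which bonds change, where on the path does the transition state lie, and how high is the barrier?

The bond that has to be broken is O1-C6, and no bond is made between atoms that were unbonded. The remaining changes are changes of order: O1-C9 rises to a double bond, C7-C6 rises to a double bond, and C9-C7 drops to a single bond.

The reactant has a four-membered ring. Its atoms are O1, C6, C7 and C9, with the double bond between C7 and C9. C6 bears a methyl group and a pyridine ring, joined through the ring carbon next to the nitrogen. C6 is a stereocentre in the reactant and a carbon of a double bond in the product. C7 and C9 each carry one hydrogen on both sides of the arrow. Breaking O1-C6 opens the ring, so O1 ends with C9 as its one neighbour, and C9 with O1 forms an aldehyde group at the end of an open chain. The methyl group and the pyridine ring stay on C6.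

The step drawn here, read from left to right, is a four-electron ring opening of a 2H-oxete.

Several things are open. How many stages does the path have? How far has O1-C6 stretched at the transition state, and where on the path does that state lie? How high is the barrier, and where does the product end lie in energy?

The level is B3LYP-D3(BJ)/def2-SVP in the gas phase and the energies are given in electronic energy, unless something else is named; a barrier is counted from the minimum at the reactant end of the path. The charges are IAO charges and the bond orders are of Wiberg's kind, in the IAO basis.

The overall shape comes first: the path runs in one stage.

The bond to watch is the ring bond between O1 and C6. Near the start of the stretch, at 6% of the stretch of the path in which the bonds change the electronic energy at B3LYP-D3(BJ)/def2-SVP in the gas phase is 6.3 kcal/mol above the minimum at the reactant end of the path, with O1-C6 at 1.56 Å (bond order 0.83).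

The next place to look at is the top of the climb, with the same two atoms in view. There, at 68% of that stretch the energy is 21.9 kcal/mol, with O1-C6 at 2.08 Å (bond order 0.41).

Where does this point stand on the path? The transition state lies at 68% of the stretch of the path in which the bonds change. Judged by how far the bond changes have come, the transition state is central. As for the ring bond itself, O1-C6 is half changed at 62% of the stretch of the path in which the bonds change.

How high is the climb? It comes out as a barrier of 21.9 kcal/mol in electronic energy above the minimum at the reactant end of the path at B3LYP-D3(BJ)/def2-SVP in the gas phase, beside a barrier of 26.8 kcal/mol in electronic energy above the minimum at the reactant end of the path at ωB97M-V/def2-TZVP//B3LYP-D3(BJ)/def2-SVP in the gas phase.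

Beyond the transition state, the ring bond is the thing to look at once more. At 97% of the stretch of the path in which the bonds change the electronic energy at B3LYP-D3(BJ)/def2-SVP in the gas phase is 15.1 kcal/mol above the minimum at the reactant end of the path, with O1-C6 at 2.30 Å (bond order 0.13). At 97% of that stretch the path is not yet at its end: the energy there lies 41.0 kcal/mol above the minimum at the product end of the path. The step has a reaction energy in electronic energy between the minima at the two ends of the path at B3LYP-D3(BJ)/def2-SVP in the gas phase that comes to -25.9 kcal/mol.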